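Look at this step with me: `C[C@:3]1([CH:4]=O)[CH:7]=[CH:2][CH:5]=[C:1]1[N+](=O)[O-]>>C[C:3]1=[CH:7][CH:2]=[CH:5][C@@:1]1([N+](=O)[O-])[CH:4]=O`. The forecaster thought at once of the formyl group: it would step from one ring carbon to its neighbour, and the diene would walk around the ring.

The step drawn here, read from left to right, is a [1,5]-sigmatropic shift of an acyl group around a cyclopentadiene ring.

What can you read off the drawing? The five-membered ring carries the methyl group and the formyl group on C3, and the nitro group on C1. The formyl carbon C4 is bonded to C3 on the left and to C1 on the right, so C4-C3 breaks and C4-C1 forms. The ring double bonds shift as well: C1-C5 and C2-C7 each drop to a single bond, while C3-C7 and C5-C2 each rise to a double bond.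

How easy should that be? The forecaster reasoned that the formyl carbon would be electrophilic and that the carbonyl pi system could accept electron density from the diene in the transition state. The forecaster also reasoned that the nitro group would withdraw electron density from C1, the very carbon that had to attack C4. The forecaster expected the nitro group to be forced out of conjugation in the product, on a quaternary carbon that also bore the formyl group. The methyl group released into the diene should give a mild stabilisation. The forecaster concluded that on balance the product should lie above the reactant and the barrier should stand somewhat above that of the same ring without the nitro and methyl groups.

And the geometry? The forecaster expected both partial bonds at the transition state to be long and fairly similar, with C4-C3 slightly the longer because C1 would be the less willing terminus. The forecaster pictured the uphill reaction pulling the geometry toward the product, while the symmetric nature of the shift would hold it near the middle. The forecaster concluded that the transition state would be central.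

Now you leave the forecast and turn to the calculation. Energies are given in free energy (harmonic, 1 atm) at ωB97X-D/def2-TZVP//B3LYP-D3(BJ)/def2-SVP in the gas phase, unless something else is named, and a barrier is counted from the minimum at the reactant end of the path.

How high is the climb from the reactant? Take the saddle point and the minima on either side of it. With the saddle point and the minima on both sides kept as optimised at B3LYP-D3(BJ)/def2-SVP, the barrier in free energy (harmonic, 1 atm) above the minimum at the reactant end of the path in the gas phase comes to 16.7 kcal/mol at B3LYP-D3(BJ)/def2-SVP, 16.3 kcal/mol at M06-2X/6-31G(d), 15.7 kcal/mol at M06-2X/def2-TZVP, 14.8 kcal/mol at PBE0-D3(BJ)/def2-SVP and 17.8 kcal/mol at ωB97X-D/def2-TZVP. The blind forecast of 22.0 kcal/mol for the barrier in free energy (harmonic, 1 atm) above the minimum at the reactant end of the path at ωB97X-D/def2-TZVP//B3LYP-D3(BJ)/def2-SVP in the gas phase came out 4.2 kcal/mol too high. The path has a single stage.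

What happens to the bond that is breaking? The optimised reactant has C4-C3 at 1.55 Å at the reactant end of the path, and the saddle point has C4-C3 at 1.95 Å at the transition state. The forecast of 2.18 Å for C4-C3 came out 0.23 Å too long.

Now look at the other side of C4. The saddle point has C4-C1 at 1.92 Å, set against C4-C1 at 1.56 Å at the product end of the path. The blind forecast of 2.12 Å for C4-C1 at the transition state came out 0.20 Å too long.

Lengths give you one view of the saddle point, and there is a second. The charges are IAO charges and the bond orders are of Wiberg's kind, in the IAO basis, at B3LYP-D3(BJ)/def2-SVP. At the saddle point the calculation has a C4-C1 bond order of 0.40 at the transition state and a C4-C3 bond order of 0.37. Around the ring you find a C3-C7 bond order of 1.33 and a C5-C2 bond order of 1.48. Next to these stand a C1-C5 bond order of 1.26 and a C2-C7 bond order of 1.39.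

So where on the path does this structure stand? C4-C1 stands at 45% of its change in bond order, and C4-C3 stands at 60% of its change in bond order. On average the two forming and breaking bonds stand at 53% of their change in bond order. The blind forecast that the transition state would be central holds: the saddle point is central.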